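Start with the drawing and trust nothing else yet: `C[N:5]=[N+:9]=[N-:3].CC(C)N(C)[C:4]#[N:8]>>CC(C)N(C)[c:4]1[n:5](C)[n:9][n:3][n:8]1`. What sits on the reacting atoms? N5 is the azide nitrogen that bears the methyl group, N9 is the central nitrogen with its formal positive charge, and N3 is the terminal nitrogen with its formal negative charge. C4 is the cyano carbon; next to it stands a nitrogen carrying a methyl group and an isopropyl group. N8, the cyano nitrogen, carries no group at all. Which bonds must form? Two: N5-C4 and N3-N8. In the product, C4, N5, N9, N3 and N8 make up a five-membered ring, with the methyl group still on N5 and the substituted nitrogen still on C4.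

As drawn, from left to right, this step is a 1,3-dipolar cycloaddition of an organic azide to a cyano group.

What has to be known before anyone quotes a barrier for this step? Where the geometry comes from, to begin with. The saddle point, where the reacting atoms form a ring of five atoms, and the minima on both sides were optimised at B3LYP-D3(BJ)/def2-SVP; M06-2X/6-311+G(d,p) and PBE0-D3(BJ)/def2-TZVP are single points on those geometries. That leaves two questions. Does the height of the saddle point depend on the level? And by how much, for each of the two single-point levels?

The setting, unless another is named: electronic energy, B3LYP-D3(BJ)/def2-SVP, the gas phase, with a barrier measured from the separated molecules.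

Take the shifts before any barrier. The calculation shows that going from B3LYP-D3(BJ)/def2-SVP to M06-2X/6-311+G(d,p)//B3LYP-D3(BJ)/def2-SVP, in electronic energy in the gas phase, raises the barrier, counted from the separated molecules, by 5.3 kcal/mol. What about the other single-point level? Here the calculation finds that going from B3LYP-D3(BJ)/def2-SVP to PBE0-D3(BJ)/def2-TZVP//B3LYP-D3(BJ)/def2-SVP, in electronic energy in the gas phase, raises the barrier, counted from the separated molecules, by 3.4 kcal/mol.

A shift alone leaves the height itself open. How high does the saddle point stand at each level? As computed, on the geometries optimised at B3LYP-D3(BJ)/def2-SVP, the saddle point's and those of the minima on both sides, the barrier in electronic energy above the separated molecules in the gas phase comes to 20.8 kcal/mol at B3LYP-D3(BJ)/def2-SVP, 26.1 kcal/mol at M06-2X/6-311+G(d,p) and 24.2 kcal/mol at PBE0-D3(BJ)/def2-TZVP.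

One quantity remains: where do the two ends of the path lie relative to each other? The calculation has a reaction energy of -33.4 kcal/mol in electronic energy between the separate, relaxed molecules of the two sides at B3LYP-D3(BJ)/def2-SVP in the gas phase. Beside it stands a reaction energy of -34.1 kcal/mol in electronic energy between the separate, relaxed molecules of the two sides at M06-2X/6-311+G(d,p)//B3LYP-D3(BJ)/def2-SVP in the gas phase. The third figure is a reaction energy of -37.6 kcal/mol in electronic energy between the separate, relaxed molecules of the two sides at PBE0-D3(BJ)/def2-TZVP//B3LYP-D3(BJ)/def2-SVP in the gas phase.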